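`Br[C:1]#[N+:8][O-:4].C[C:3]1=[CH:5]CCC1=O`

Two bonds have to be made: C1-C5 forms and O4-C3 forms. No bond is marked as breaking. I start from that and go through the atoms.

The three-atom partner is `Br[C:1]#[N+:8][O-:4]`. C1 carries the bromine and is joined to N8. N8 bears the formal positive charge, O4 the formal negative one. The other partner is `C[C:3]1=[CH:5]CCC1=O`, a five-membered ring ketone. C3 carries the methyl group and sits next to the carbonyl carbon. C5 carries one hydrogen.

Now I join the ends. C1 goes to C5, O4 goes to C3. In the drawn structures C1-N8 drops to a double bond and C5-C3 drops to a single bond. The product is `C[C@:3]12[O:4][N:8]=[C:1](Br)[C@H:5]1CCC2=O`, with a new five-membered ring fused to the carbocycle. At the saddle point the reacting atoms form a ring of five atoms: C1, N8, O4, C3, C5.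

The saddle point and the minima on both sides were optimised at B3LYP-D3(BJ)/def2-SVP. Every other level is a single point on those geometries.

How high is the barrier at the geometry's own level? What does each other level give for it? Which way does each shift go, and by how much?

I fix the convention now: energies are given in electronic energy at B3LYP-D3(BJ)/def2-SVP in the gas phase, unless something else is named, and a barrier is counted from the separated molecules.

I take the barriers, beginning with the geometry's own level: with the saddle point and the minima on both sides kept as optimised at B3LYP-D3(BJ)/def2-SVP, the barrier in electronic energy above the separated molecules in the gas phase comes to 5.3 kcal/mol at B3LYP-D3(BJ)/def2-SVP, 3.2 kcal/mol at B3LYP-D3(BJ)/6-31G(d), 14.1 kcal/mol at M06-2X/def2-TZVP, 8.5 kcal/mol at PBE0-D3(BJ)/def2-TZVP, 10.9 kcal/mol at ωB97M-V/def2-TZVP and 10.1 kcal/mol at ωB97X-D/def2-SVP.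

Next the reaction energies, in the same order. For the geometry's own level I note a -44.8 kcal/mol reaction energy in electronic energy between the separate, relaxed molecules of the two sides at B3LYP-D3(BJ)/def2-SVP in the gas phase. The second entry is a -50.0 kcal/mol reaction energy in electronic energy between the separate, relaxed molecules of the two sides at B3LYP-D3(BJ)/6-31G(d)//B3LYP-D3(BJ)/def2-SVP in the gas phase. Then comes a -47.5 kcal/mol reaction energy in electronic energy between the separate, relaxed molecules of the two sides at M06-2X/def2-TZVP//B3LYP-D3(BJ)/def2-SVP in the gas phase. After that I have a -48.0 kcal/mol reaction energy in electronic energy between the separate, relaxed molecules of the two sides at PBE0-D3(BJ)/def2-TZVP//B3LYP-D3(BJ)/def2-SVP in the gas phase. The fifth is a -52.2 kcal/mol reaction energy in electronic energy between the separate, relaxed molecules of the two sides at ωB97M-V/def2-TZVP//B3LYP-D3(BJ)/def2-SVP in the gas phase. The sixth is a -50.4 kcal/mol reaction energy in electronic energy between the separate, relaxed molecules of the two sides at ωB97X-D/def2-SVP//B3LYP-D3(BJ)/def2-SVP in the gas phase.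

Now the shifts of the barrier against the geometry's own level. In electronic energy in the gas phase, the change from B3LYP-D3(BJ)/def2-SVP to B3LYP-D3(BJ)/6-31G(d)//B3LYP-D3(BJ)/def2-SVP lowers the barrier, counted from the separated molecules, by 2.1 kcal/mol. In electronic energy in the gas phase, the change from B3LYP-D3(BJ)/def2-SVP to M06-2X/def2-TZVP//B3LYP-D3(BJ)/def2-SVP raises the barrier, counted from the separated molecules, by 8.8 kcal/mol. In electronic energy in the gas phase, the change from B3LYP-D3(BJ)/def2-SVP to PBE0-D3(BJ)/def2-TZVP//B3LYP-D3(BJ)/def2-SVP raises the barrier, counted from the separated molecules, by 3.3 kcal/mol. In electronic energy in the gas phase, the change from B3LYP-D3(BJ)/def2-SVP to ωB97M-V/def2-TZVP//B3LYP-D3(BJ)/def2-SVP raises the barrier, counted from the separated molecules, by 5.7 kcal/mol. In electronic energy in the gas phase, the change from B3LYP-D3(BJ)/def2-SVP to ωB97X-D/def2-SVP//B3LYP-D3(BJ)/def2-SVP raises the barrier, counted from the separated molecules, by 4.9 kcal/mol.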